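`CCO/[C:5]([C:1](CC)=[O:9])=[C:4](\C)[O:2][SiH3:6]>>CCO/[C:5](=[C:1](\CC)[O:9][SiH3:6])[C:4](C)=[O:2]`

`CC[C:1](=[O:9])/[C:5](c1cccnc1)=[C:4](/C)[O:2][SiH3:6]>>CC/[C:1]([O:9][SiH3:6])=[C:5](\c1cccnc1)[C:4](C)=[O:2]`

Read from left to right, both reactions drawn here are of one class: each is a 1,5-shift of a silyl group between the two oxygens of a silyl enol ether of a 1,3-dicarbonyl compound.

Same in both: the skeleton around the silyl group. Each reactant, in the ethoxy member and the 3-pyridyl member alike, is a silyl enol ether in which C4 carries a methyl group and O2, O2 carries the silyl group through Si6, and C4 is double-bonded to C5. C5 is single-bonded to C1, a ketone carbon with an ethyl group on it and O9 as its carbonyl oxygen. The atoms O9, C1, C5, C4 and O2 make one chain, with Si6 on O2 at one end.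

In both members, O9-Si6 forms and O2-Si6 breaks. Along the chain, O9-C1 drops to a single bond, C1-C5 rises to a double bond, C5-C4 drops to a single bond, and C4-O2 rises to a double bond.

The one change is the group on C5. In the ethoxy member it is an ethoxy group, joined to C5 through its oxygen. In the 3-pyridyl member it is a pyridine ring, joined to C5 through a ring carbon, with one ring atom between that carbon and the ring nitrogen. C5 is the middle atom of the chain, with one atom between it and each of the two oxygens. Si6 never bonds to it, but C1-C5 and C5-C4 both end there.

Each product is a silyl enol ether too: Si6 sits on O9, C1 carries the ethyl group and is double-bonded to C5, and C4 is a ketone carbon with its methyl group and O2 as carbonyl oxygen.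

The barriers are told in electronic energy, in the gas phase; which barrier is the lower is said only for gaps over 1.0 kcal/mol; the energies at both levels rest on the geometries optimised at B3LYP-D3(BJ)/def2-SVP; either member's barrier starts from the reactant at its lowest located minimum.

At B3LYP-D3(BJ)/def2-SVP the calculation gives 6.0 kcal/mol for the ethoxy member and 4.8 kcal/mol for the 3-pyridyl member: the 3-pyridyl member has the lower one, by 1.2 kcal/mol.

The ethoxy member comes to a barrier of 6.4 kcal/mol at ωB97M-V/def2-TZVP, the 3-pyridyl member to one of 4.9 kcal/mol; between the two lies a gap of 1.5 kcal/mol, the 3-pyridyl member being the lower.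

From B3LYP-D3(BJ)/def2-SVP to ωB97M-V/def2-TZVP the ethoxy member's barrier moves by +0.4 kcal/mol and the 3-pyridyl member's by +0.1 kcal/mol; the gap between the two, counted as the 3-pyridyl member's barrier less the ethoxy member's, changes from -1.2 kcal/mol to -1.5 kcal/mol, by 0.3 kcal/mol.

Among 42 counted pairs that 51 reactions of the class form, the sizes of the moves have these medians: 0.3 kcal/mol for a barrier, 0.3 kcal/mol for a gap; for eight of ten gaps the move is 0.5 kcal/mol or less; of the 16 pairs whose gap is called at B3LYP-D3(BJ)/def2-SVP, the order is kept at ωB97M-V/def2-TZVP by 14, turned round by none and too close to call for 2; this pair is one of those counted.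

Where a further pair of the class comes in, the estimate of the gap at ωB97M-V/def2-TZVP is the gap at B3LYP-D3(BJ)/def2-SVP, to within 0.5 kcal/mol in eight cases of ten; the barriers themselves move no further in this class: 0.3 kcal/mol in the median against 0.3 kcal/mol; these numbers leave aside how near either level comes to the truth.

For this pair the gap's move is 0.3 kcal/mol: within the 0.5 kcal/mol of eight in ten; the pair's order holds: the 3-pyridyl member has the lower barrier at B3LYP-D3(BJ)/def2-SVP and at ωB97M-V/def2-TZVP.

How often such an estimate holds was counted on some computed cases of the class; for further cases it may hold less often.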